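Look at what sits on the ring atoms in `COc1ccccc1[C@@:7]1(C(F)(F)F)[CH2:1][C:2](=O)[O:9]1>>COc1ccccc1[C:7](C(F)(F)F)=[O:9].O=[C:2]=[CH2:1]`. On the left stands a four-membered lactone ring. C7 bears the trifluoromethyl group and the ortho-methoxyphenyl ring, C1 is a plain methylene, C2 carries the carbonyl oxygen, and O9 joins C2 to C7. Which bonds must go? C1-C7 breaks and O9-C2 breaks. On the right, C1-C2 rises to a double bond and C7-O9 rises to a double bond.

The step drawn here, read from left to right, is a [2+2] cycloreversion of a beta-lactone to a ketene and a carbonyl compound.

From the structures alone, what should you expect? The forecaster reasoned that this path would be hard, since ketene would be a high-energy fragment and the ester carbon-oxygen bond would be strong. It reasoned that the reaction would be endothermic, since two strong bonds would be lost and only one pi bond plus ketene gained. The forecaster expected the opening of the four-membered ring to pay back part of that cost.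

How high is the barrier, then? Before an energy can be quoted, fix the count: barriers are counted from the reactant at its lowest located minimum; unless something else is named they are given in electronic energy, in the gas phase, at ωB97M-V/def2-TZVP//B3LYP-D3(BJ)/def2-SVP. The calculation gives a barrier of 62.8 kcal/mol in electronic energy above the reactant at its lowest located minimum at ωB97M-V/def2-TZVP//B3LYP-D3(BJ)/def2-SVP in the gas phase. The blind forecast of 47.0 kcal/mol for the barrier in electronic energy above the reactant at its lowest located minimum at ωB97M-V/def2-TZVP//B3LYP-D3(BJ)/def2-SVP in the gas phase came out 15.8 kcal/mol too low.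

From where else can you count? The minimum at the reactant end of the path is a second starting point, and from there you read a barrier of 62.8 kcal/mol in electronic energy above the minimum at the reactant end of the path at ωB97M-V/def2-TZVP//B3LYP-D3(BJ)/def2-SVP in the gas phase.

Now keep the geometries and change the level. On the geometries optimised at B3LYP-D3(BJ)/def2-SVP, the saddle point's and those of the minima on both sides, the barrier in electronic energy above the reactant at its lowest located minimum in the gas phase comes to 55.1 kcal/mol at B3LYP-D3(BJ)/def2-SVP, 55.5 kcal/mol at B3LYP/6-31G(d), 52.6 kcal/mol at B3LYP-D3(BJ)/def2-TZVP, 63.2 kcal/mol at ωB97X-D/def2-TZVP and 62.8 kcal/mol at ωB97M-V/def2-TZVP. What does each change do, set against the level of the geometry itself? Take them in turn. Going from B3LYP-D3(BJ)/def2-SVP to B3LYP/6-31G(d)//B3LYP-D3(BJ)/def2-SVP, in electronic energy in the gas phase, moves the barrier, counted from the reactant at its lowest located minimum, by 0.4 kcal/mol, which counts as about the same. Next, going from B3LYP-D3(BJ)/def2-SVP to B3LYP-D3(BJ)/def2-TZVP//B3LYP-D3(BJ)/def2-SVP, in electronic energy in the gas phase, lowers the barrier, counted from the reactant at its lowest located minimum, by 2.5 kcal/mol. Then, going from B3LYP-D3(BJ)/def2-SVP to ωB97X-D/def2-TZVP//B3LYP-D3(BJ)/def2-SVP, in electronic energy in the gas phase, raises the barrier, counted from the reactant at its lowest located minimum, by 8.0 kcal/mol.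

And the medium? Going from the gas phase to a conductor-like polarizable continuum model of toluene at B3LYP-D3(BJ)/def2-SVP, in electronic energy, moves the barrier, counted from the reactant at its lowest located minimum, by 0.2 kcal/mol, which counts as about the same. Likewise, going from the gas phase to the SMD (solvation model based on density) continuum model of toluene at B3LYP-D3(BJ)/def2-SVP, in electronic energy, moves the barrier, counted from the reactant at its lowest located minimum, by 0.8 kcal/mol, which counts as about the same. Then, for the other solvent, going from the gas phase to a conductor-like polarizable continuum model of acetonitrile at B3LYP-D3(BJ)/def2-SVP, in electronic energy, moves the barrier, counted from the reactant at its lowest located minimum, by 0.3 kcal/mol, which counts as about the same.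

Where does the step lead? The path ends at a 31.5 kcal/mol reaction energy in electronic energy between the minima at the two ends of the path at ωB97M-V/def2-TZVP//B3LYP-D3(BJ)/def2-SVP in the gas phase. The same path also shows a 28.3 kcal/mol reaction energy in electronic energy between the minima at the two ends of the path at B3LYP-D3(BJ)/def2-SVP in the gas phase. Full separation brings a 35.4 kcal/mol reaction energy in electronic energy between the separate, relaxed molecules of the two sides at ωB97M-V/def2-TZVP//B3LYP-D3(BJ)/def2-SVP in the gas phase. The blind forecast of 20.0 kcal/mol for the reaction energy in electronic energy between the separate, relaxed molecules of the two sides at ωB97M-V/def2-TZVP//B3LYP-D3(BJ)/def2-SVP in the gas phase came out 15.4 kcal/mol too low.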